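`C[n:5]1[cH:9][cH:6]c([NH2:8])[cH:4]1`

I start with the ring in which the bonds change. That ring and the amino nitrogen outside it make six atoms, and I pick out five of them by label: N5, C9, C6, C4 and N8. The sixth is the unlabelled ring carbon that carries the amino group. It sits between C6 and C4.

The reactant is `C[n:5]1[cH:9][cH:6]c([NH2:8])[cH:4]1`. I read it slowly. N5 bears a methyl group and is bonded to C9 and to C4. C9 is bonded to C6. The amino nitrogen N8 hangs outside the five-membered ring.

The product is `C[N:5]=[CH:9][CH:6]=C1[CH-:4][NH2+:8]1`. Here N8 is bonded to C4, so a three-membered ring has closed. N8 carries a formal positive charge, C4 a formal negative one. N5 has let go of C4 and now ends an open chain.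

I list the changes as drawn. N8-C4 forms. N5-C4 breaks. N5-C9 rises to a double bond. C9-C6 drops to a single bond. The bond from C6 to the unlabelled ring carbon rises to a double bond. The bond from that carbon to C4 drops to a single bond. That makes six bonds.

My questions. Do the two bonds to nitrogen at C4 change together or one after the other? Where on the path does the transition state lie? How high is the barrier?

I need conventions in place: by bond order is meant the Wiberg bond order in the IAO basis, by charge the IAO charge. For the energies, the level is B3LYP-D3(BJ)/def2-SVP in the gas phase and the energies are given in electronic energy, unless something else is named; a barrier is counted from the minimum at the reactant end of the path.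

Now I walk the path from the reactant end. I keep my eye on C4, the atom that both bonds share. How long are its two contacts to nitrogen at a point on the reactant side of the stretch? The calculation gives that at 26% of the stretch of the path in which the bonds change the electronic energy at B3LYP-D3(BJ)/def2-SVP in the gas phase is 72.2 kcal/mol above the minimum at the reactant end of the path, with N8-C4 at 2.31 Å (bond order 0.07), N5-C4 at 2.04 Å (0.74).

I commit to that and go on. Next I want the saddle point located. By the calculation, the transition state comes at 75% of the stretch of the path in which the bonds change.

What does the climb to it cost? The calculation gives a 97.0 kcal/mol barrier in electronic energy above the minimum at the reactant end of the path at B3LYP-D3(BJ)/def2-SVP in the gas phase. On the same geometries, the second method gives a 96.5 kcal/mol barrier in electronic energy above the minimum at the reactant end of the path at ωB97M-V/def2-TZVP//B3LYP-D3(BJ)/def2-SVP in the gas phase.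

Then I move on to the product end of the stretch. Again I look at C4 and its two nitrogen partners. How long is the contact to N8 there, and how long is the one to N5? What is the energy at that place? The calculation finds that at 99% of the stretch of the path in which the bonds change the electronic energy at B3LYP-D3(BJ)/def2-SVP in the gas phase is 94.6 kcal/mol above the minimum at the reactant end of the path, with N8-C4 at 1.62 Å (bond order 0.76), N5-C4 at 2.91 Å (0.08).

One question is still open, the one on sequence at C4. I ask it plainly. Which of the two nitrogen contacts moves first? According to the calculation, along the path N5-C4 changes before N8-C4.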